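As drawn in `C=[CH:2][CH:1]=O.C[CH2:3]C>>C[CH:3](C)[CH:1]=O.C=[CH2:2]`, a formyl group and a vinyl group share the C1-C2 bond, and two methyl groups flank C3, the carbon that carries H3. The bonds that change in this step: a carbon-carbon bond forms, a carbon-hydrogen bond forms, a carbon-carbon bond breaks and a carbon-hydrogen bond breaks; the members of its class, steps that start from two molecules, drawn from a public data set and recomputed here, share this pattern. For the class it counts which bonds change and which of them share an atom, nothing else in the molecules; no member has more than 10 non-hydrogen atoms. Propenal, `C=[CH:2][CH:1]=O`, is a conjugated aldehyde: C1 carries the carbonyl oxygen and a hydrogen, and C2 carries a hydrogen and a double bond to a methylene end. Propane, `C[CH2:3]C`, is a saturated chain of three carbons, with C3 as its central methylene carbon, bearing H3 and a second hydrogen. Two bonds break in the step, C3-H3 in propane and C1-C2 in propenal. Two bonds form between the partners, H3-C2 and C3-C1. At the saddle point, C1, C2, H3 and C3 form a ring of four atoms. The new C3-C1 bond gives isobutyraldehyde, `C[CH:3](C)[CH:1]=O`, where C3 bears the formyl group, two methyl groups and one hydrogen, and the new H3-C2 bond gives ethene, `C=[CH2:2]`, where C2 bears the former H3, a second hydrogen and a double bond to the methylene end. Gas phase, electronic energies, barriers from the separated molecules; the geometries come from B3LYP-D3(BJ)/def2-SVP. From B3LYP/def2-SVP to B3LYP-D3(BJ)/def2-SVP this step's barrier goes from 86.5 kcal/mol to 81.0 kcal/mol: by -5.5 kcal/mol. Over 86 steps of the class, computed alike, that change has a median of -5.7 kcal/mol; its middle eight tenths run from -6.9 kcal/mol to -4.4 kcal/mol: this step lies inside that span. The barrier at B3LYP-D3(BJ)/def2-SVP of a next step computed alike is estimated by its barrier at B3LYP/def2-SVP with the class's median added, give or take 1.3 kcal/mol: the sum lay that near in eight of ten or more of the steps counted. This step's own barriers, 86.5 kcal/mol at B3LYP/def2-SVP and 81.0 kcal/mol at B3LYP-D3(BJ)/def2-SVP, differ by 5.5 kcal/mol; once the median is added the distance is 0.2 kcal/mol (the sum: 80.8 kcal/mol): within the allowance. This step is itself among the 86 steps counted.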